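`[Pd+:5]([c:3]1ccoc1C(=O)N1C[C@@H]2[C@@H](CNC2)C1)(<-[P:6](c1c(cccc1)-c1ccccc1)(C(C)(C)C)C(C)(C)C)<-[OH:4][B-:1]1([c:2]2ccc(cc2)F)OCCO1`

Two aryl groups matter in this coupling: a furan ring held on palladium through C3, and a fluorophenyl ring held on boron through C2. Here is the step: `[Pd+:5]([c:3]1ccoc1C(=O)N1C[C@@H]2[C@@H](CNC2)C1)(<-[P:6](c1c(cccc1)-c1ccccc1)(C(C)(C)C)C(C)(C)C)<-[OH:4][B-:1]1([c:2]2ccc(cc2)F)OCCO1>>[Pd:5](<-[OH:4][B:1]1OCCO1)(<-[P:6](C(C)(C)C)(C(C)(C)C)c1c(cccc1)-c1ccccc1)([c:3]1ccoc1C(=O)N1C[C@H]2CNC[C@H]2C1)[c:2]1ccc(cc1)F`

The furan carries an amide on the carbon next to C3, and the amide nitrogen belongs to a pair of fused five-membered rings with a free secondary amine at the far end. The two ring-fusion carbons are drawn with set stereochemistry. The fluorine sits across its benzene ring from C2. In the first drawing, B1 has four neighbours: C2, O4 and the two oxygens of a five-membered ring built from ethylene glycol. O4 carries a hydrogen, gives its electrons to Pd5 and links the metal to boron. Palladium carries a plus charge in that drawing and boron a minus charge; in the last drawing, both are neutral.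

As drawn, the step is a transmetalation from boron to palladium. C2 leaves B1 for Pd5. Both geometries and energies stem from OrbMol v2, a neural network potential. Pd5 carries biphenylyl di-tert-butylphosphine through P6.

The drawing leaves several things open. Where does C2 stand relative to Pd5 before the step begins? How do the atoms arrange around Pd5 at the top of the climb? Does the furan stay in place while the other ring arrives? What happens to the Pd5-P6 bond and to boron? What does the crossing cost?

Start with the atom that moves. C2 already touches Pd5 at the start, though the drawing shows no bond between the two. Pd5-C2 is 2.32 Å in the form it leaves, 2.13 Å at the saddle point and 2.02 Å in the form it reaches. C2-B1 is 1.64 Å in the form it leaves and 1.95 Å at the transition state. In the form it leaves the angle Pd5-C2-B1 is 85°, at the saddle point 78°. At the saddle point C2 stands opposite P6, and O4 opposite C3. Pd5-C3 stays at 1.98 Å throughout. In the form it leaves Pd5-P6 is 2.33 Å, at the transition state 2.40 Å, in the form it reaches 2.51 Å. B1-O4 goes from 1.56 Å through 1.47 Å at the saddle point to 1.39 Å. The potential imitates ωB97M-V/def2-TZVPD. The sum of the three oxygen-boron-oxygen angles at B1 goes from 324° in the form it leaves to 340° at the saddle and to 360° in the form it reaches.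

Now the energies. Numbers mean gas-phase electronic energy, measured from the starting minimum, if nothing else is said. The step has a 7.4 kcal/mol barrier in electronic energy and a barrier of 6.2 kcal/mol in free energy at 298 K, Grimme's treatment of low modes. The path started from one initial conformer. The second minimum sits 6.9 kcal/mol below the first in electronic energy. The reaction also carries a barrier of 14.3 kcal/mol in electronic energy for the way back. The free energy of the step at 298 K comes to -8.3 kcal/mol.

In the last drawing, both aryl groups sit on Pd5, and boron keeps O4 and its glycol ring. Only this one step of the cycle was computed.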